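`C[Si](C)(C)/[CH:8]=[CH:1]/[CH2:9][B:4](Cl)Cl>>C[Si](C)(C)[C@H:8]([CH:1]=[CH2:9])[B:4](Cl)Cl`

`CC(=O)c1ccc(/[CH:8]=[CH:1]/[CH2:9][B:4](Cl)Cl)cc1>>CC(=O)c1ccc([C@H:8]([CH:1]=[CH2:9])[B:4](Cl)Cl)cc1`

One class holds both reactions shown: taken from left to right as drawn, either one is a 1,3-borotropic shift of an allylboron compound.

The single change from one reaction to the other is the group on C8: a trimethylsilyl group, bonded through its silicon atom, in the trimethylsilyl member, and a 4-acetylphenyl group, bonded through a ring carbon, in the 4-acetylphenyl member. On the left-hand side of each reaction stands an allylboron compound, with B4 and its two chlorine atoms on the methylene carbon C9. On the right-hand side stands its isomer, with B4 on C8 and a terminal methylene end at C9. The bonds that differ are the same in both members. The right-hand side has the new bond B4-C8, and the bond B4-C9 is lost. C9-C1 rises to a double bond, and C1-C8 drops to a single bond. The varied group stands on C8 on both sides of the reaction, directly on an atom whose bonds change. On the left-hand side, C1 and C9 lie between C8 and B4, and C8 is one end of the double bond. On the right-hand side, the varied group and B4 share C8, which is drawn as a stereocentre. In the 4-acetylphenyl member, the acetyl group stands at the ring position opposite the one joined to C8.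

Only the kind of energy changes; level and medium stay B3LYP-D3(BJ)/def2-SVP and the gas phase; two reaction energies within 1.0 kcal/mol of each other are too close to call; otherwise the more negative one is named as the lower; both reaction energies are defined alike: the difference between the reactant and the product, each at its lowest located minimum, with the left-hand side subtracted; the structures of reactants and products were optimised once, at B3LYP-D3(BJ)/def2-SVP, and their harmonic frequencies come from that level too; in the zero-point-corrected energy each molecule's electronic energy is raised by the zero-point energy of its harmonic vibrations.

The reaction energies in electronic energy are -5.6 kcal/mol (the trimethylsilyl member) and 6.2 kcal/mol (the 4-acetylphenyl member); the difference comes to 11.8 kcal/mol, and the lower value belongs to the trimethylsilyl member.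

The trimethylsilyl member has a reaction energy of -5.4 kcal/mol in the zero-point-corrected energy, the 4-acetylphenyl member one of 5.9 kcal/mol; the two differ by 11.3 kcal/mol, with the trimethylsilyl member the lower.

The difference, the 4-acetylphenyl member's reaction energy less the trimethylsilyl member's, is what a formal exchange would cost or give: the 4-acetylphenyl member's reaction forwards together with the trimethylsilyl member's backwards.

As the kind of energy changes, the trimethylsilyl member's reaction energy shifts by +0.2 kcal/mol, the 4-acetylphenyl member's by -0.3 kcal/mol; the difference was +11.8 kcal/mol and becomes +11.3 kcal/mol: a change of 0.5 kcal/mol.

For 88 pairs from 89 reactions of the class, 0.4 kcal/mol is the median size of a difference's change, 0.2 kcal/mol that of a reaction energy's shift; in eight pairs out of ten the change is 0.6 kcal/mol or less; 69 pairs can be ranked in electronic energy, and in the zero-point-corrected energy the ranking is unchanged in 69, reversed in none and lost, as too close, in none; this pair was itself counted.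

If the pair is a new one of this class, the difference in electronic energy serves as the estimate in the zero-point-corrected energy, to within 0.6 kcal/mol eight times out of ten; the ranking is kept in 69 of 69 ranked pairs; for a single reaction energy the median shift, 0.2 kcal/mol, is not above the 0.4 kcal/mol by which a difference changes; what is measured is the change of the kind of energy, not the error of the harmonic treatment.

Held against that rule, this pair's difference changes by 0.5 kcal/mol, within the rule's 0.6 kcal/mol; the ranking is the same both times: the trimethylsilyl member lies lower in electronic energy and in the zero-point-corrected energy.

How often such an estimate holds was counted on some computed cases of the class; for further cases it may hold less often.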